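The methyl member: `CO/[CH:10]=[CH:5]/C#N.C[C:1](=[O:8])[O:6][OH:9]>>CO[C@H:10]1[C@H:5](C#N)[O:9]1.C[C:1]([OH:8])=[O:6]`

The trifluoromethyl member: `CO/[CH:10]=[CH:5]/C#N.FC(F)(F)[C:1](=[O:8])[O:6][OH:9]>>CO[C@H:10]1[C@H:5](C#N)[O:9]1.FC(F)(F)[C:1]([OH:8])=[O:6]`

Read from left to right, both reactions drawn here are of one class: each is an epoxidation of an alkene by a peracid (the Prilezhaev reaction).

One group separates the two structures: on C1 of the peracid, the methyl member carries a methyl group and the trifluoromethyl member a trifluoromethyl group. Both members share one alkene, with a methoxy group on C10, a cyano group on C5 and a double bond between C10 and C5. The peracid is a chain running from C1 through O6 and O9 to H9, and C1 also holds O8 as its carbonyl oxygen. In both members the alkene takes up O9: C10-O9 and C5-O9 form, closing a three-membered ring of C10, C5 and O9, and C10-C5 drops to a single bond. O9-O6 and O9-H9 break, and H9 ends up on O8 through the new H9-O8 bond. On the acid side, C1-O8 drops to a single bond and O6-C1 rises to a double bond. The changed group sits on C1, an atom that keeps its neighbours and is bonded directly to O6 and O8, each of which gains or loses a bond. The products are the epoxide, with the methoxy group on C10 and the cyano group on C5, and a carboxylic acid: acetic acid for the methyl member, trifluoroacetic acid for the trifluoromethyl member.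

All barriers here come from one level, B3LYP-D3(BJ)/def2-SVP, in the gas phase; both kinds of energy rest on the geometries computed at B3LYP-D3(BJ)/def2-SVP, and the harmonic frequencies are computed there too; which barrier is the lower is said only for gaps over 1.0 kcal/mol; a barrier means, for both members, the height above the separated molecules; a free energy here means 298.15 K and an ideal gas at 1 atm for every molecule; from two separated molecules a barrier in free energy also counts the free motion that is lost when the two move as one at the saddle point, which the electronic energy leaves out.

The barriers in electronic energy are 16.2 kcal/mol for the methyl member and 9.9 kcal/mol for the trifluoromethyl member; the gap is 6.3 kcal/mol, and the lower barrier is the trifluoromethyl member's.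

The methyl member comes to a barrier of 26.3 kcal/mol in free energy, the trifluoromethyl member to one of 21.0 kcal/mol: the two lie 5.3 kcal/mol apart, and the trifluoromethyl member has the lower barrier.

Going from electronic energy to free energy, the barrier of the methyl member moves by +10.1 kcal/mol, that of the trifluoromethyl member by +11.1 kcal/mol; taken as the trifluoromethyl member's barrier less the methyl member's, the gap is -6.3 kcal/mol in electronic energy and -5.3 kcal/mol in free energy, a move of 1.0 kcal/mol.

Across 551 counted pairs of 404 reactions in this class, a barrier's move has a median size of 10.9 kcal/mol, a gap's move one of 0.3 kcal/mol, and eight of ten gaps move by no more than 0.8 kcal/mol; counted over the 390 pairs whose gap is called in electronic energy: the same order in free energy in 361, the other order in none, too close to call in 29; the count holds this pair too.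

If a further pair of this class is in question, the estimate of the gap in free energy is the gap in electronic energy, to within 0.8 kcal/mol in eight cases of ten; the barriers themselves move at least twice as far: 10.9 kcal/mol in the median against 0.3 kcal/mol; these numbers leave aside how near the harmonic treatment comes to the truth.

Here the gap moves by 1.0 kcal/mol and so lies beyond the 0.8 kcal/mol that eight of ten keep; and the order stands: the lower barrier is the trifluoromethyl member's in electronic energy and in free energy.

How often such an estimate holds was counted on some computed cases of the class; for further cases it may hold less often.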